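Let us put the step on the board and take it slowly: `C[O:2][C@@H:3](C)[C:1](=O)[C:6]#N>>C[O:2][C:1](=O)[C@@H:3](C)[C:6]#N`.

The forecaster thought of this step as a concerted double migration: O2 would walk from C3 onto C1 while C6 would walk the opposite way from C1 onto C3. Before we follow that thought, let us read the drawing together. C1 is the carbonyl carbon, and it carries the cyano group through C6. C3 carries a methyl group and the methoxy oxygen O2. On the product side, C1 holds O2 in a methyl ester, and C3 holds the cyano group and the methyl group. Two bonds form, C3-C6 and C1-O2, and two bonds break, C1-C6 and C3-O2.

Now we go back to the forecaster and stay there a little while. The forecaster pictured O2 and the cyano group each bridging the same two carbons. It reasoned that the carbonyl at C1 should be electrophilic, so that the lone pair of O2 could begin bonding there readily. The cyano group was thought to be a decent leaving fragment. The methyl group on C3 was thought to help as O2 would pull away. The forecaster judged that a doubly bridged exchange should suffer from poor orbital overlap. The forecaster concluded that the helpful groups should not make up for that overlap. It argued that two groups migrating in synchrony should put both partial bonds near the midpoint. The forecaster judged the transition state to be central. It reasoned that the oxygen bridge should be the tighter of the two. The forecaster expected C3-C6 to be the longer forming bond, since it would join two carbons and would involve the more loosely held cyano group.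

Now we pick up the calculation and go through the transition state one contact at a time. The reacting atoms form a ring of four atoms there. We begin with the new carbon-carbon contact, where the optimised structure has a C3-C6 distance of 2.24 Å at the transition state. The forecast of 2.10 Å for C3-C6 is 0.14 Å shorter than the calculated value and counts as a hit. For the finished cyano-bearing carbon we write a C3-C6 distance of 1.47 Å at the product end of the path.

The carbon-oxygen contact on the carbonyl side comes next, and the calculation has a C1-O2 distance of 1.93 Å at the transition state. The forecast of 1.92 Å for C1-O2 is 0.01 Å shorter than the calculated value and counts as a hit. For the ester we write a C1-O2 distance of 1.35 Å at the product end of the path.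

That leaves the two bonds that break, and we write them up as a pair, with a C1-C6 distance of 1.49 Å at the reactant end of the path and a C3-O2 distance of 1.39 Å. Next to them go a C1-C6 distance of 2.47 Å at the transition state and a C3-O2 distance of 1.77 Å.

We now turn from distances to electrons. By bond order is meant the Wiberg bond order in the IAO basis, by charge the IAO charge, at B3LYP-D3(BJ)/def2-SVP. How far has each bond come? The bond order of C3-C6 at the transition state, 0.29, and that of C1-O2, 0.28, are about the same. On the breaking side, the bond order of C3-O2 at the transition state, 0.50, is larger than that of C1-C6, 0.09. Let us convert these into progress, bond by bond. C1-C6 has covered 91% of the way to its product bond order at the transition state, and C3-O2 has covered 51% of the way to its product bond order. For the pair that forms, C3-C6 has covered 27% of the way to its product bond order, and C1-O2 has covered 23% of the way to its product bond order. Over all four, the four forming and breaking bonds have made 48% of their change in bond order on average, and the calculation adds a synchronicity of 0.68 at the transition state. The blind forecast that the transition state would be central holds: the transition state is central. The path has a single stage.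

The charges go on the board next, one atom at a time, each with its two values. C6 carries 0.07 e on C6 at the reactant end of the path and then -0.31 e on C6 at the transition state. The carbonyl carbon carries 0.34 e on C1 at the reactant end of the path and then 0.60 e on C1 at the transition state.

One question remains for us: how high is the climb? Unless something else is named, an energy here is an electronic energy at M06-2X/def2-TZVP on geometries from B3LYP-D3(BJ)/def2-SVP in the gas phase, and a barrier is counted from the minimum at the reactant end of the path. We take the two ends of the path first, and there the calculation gives a -17.8 kcal/mol reaction energy in electronic energy between the minima at the two ends of the path at M06-2X/def2-TZVP//B3LYP-D3(BJ)/def2-SVP in the gas phase. The climb itself comes out as a barrier in electronic energy above the minimum at the reactant end of the path at M06-2X/def2-TZVP//B3LYP-D3(BJ)/def2-SVP in the gas phase that comes to 92.5 kcal/mol. The blind forecast of 42.0 kcal/mol for the barrier in electronic energy above the minimum at the reactant end of the path at M06-2X/def2-TZVP//B3LYP-D3(BJ)/def2-SVP in the gas phase lies 50.5 kcal/mol under the calculated value.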